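`CCC[C:4]#[N+:9][S-:8].c1ccc([C:7]#[CH:2])nc1`

A propyl group sits on C4, the carbon at one end of the nitrile sulfide. That carbon is triple-bonded to N9, which bears a formal plus charge and carries S8 with a formal minus charge. The other partner is a terminal alkyne: C2 carries one hydrogen, and C7 carries a pyridine ring, joined through the ring carbon next to the ring nitrogen. The reaction as drawn is `CCC[C:4]#[N+:9][S-:8].c1ccc([C:7]#[CH:2])nc1>>CCC[c:4]1[n:9][s:8][c:7](-c2ccccn2)[cH:2]1`.

Start with the ends of each partner. The chain of three atoms C4, N9 and S8 has C4 and S8 as its ends, and the alkyne offers C2 and C7 as its two ends. Three atoms and two atoms close a ring, and the product as drawn shows which way round they meet: C4 is joined to C2, and S8 is joined to C7. Both C4-C2 and S8-C7 form in the same step, and the drawing shows no bond breaking outright. The product is an isothiazole, a five-membered ring with sulfur and nitrogen side by side.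

Now see where each group ends up. The propyl group stays on C4, which is now a ring carbon beside N9. The pyridine ring stays on C7, which is now a ring carbon beside S8. C2 keeps its hydrogen and stands between C4 and C7 in the new ring. S8 and N9 stay bonded to each other, and the product is drawn with no formal charges. C4-N9 and C2-C7 are triple bonds as drawn and stand in the product as ring bonds. How high is the climb to that ring?

No structure was relaxed in a solvent: each number there rests on single points at the gas-phase geometries and is set against the gas phase; energies are electronic, at B3LYP-D3(BJ)/def2-SVP, the barrier counted from the complex of the two partners; 0.5 kcal/mol or less counts as about the same. For the saddle point that joins the two partners, the calculation finds a barrier of 16.2 kcal/mol in the gas phase. Acetonitrile lowers the barrier by 0.4 kcal/mol in the conductor-like model and lowers it by 0.7 kcal/mol in SMD: the first counts as about the same as in the gas phase. Toluene leaves the barrier unchanged to the tenth of a kcal/mol in the conductor-like model and lowers it by 0.3 kcal/mol in SMD: both count as about the same as in the gas phase. In the conductor-like model the barrier comes out about the same in acetonitrile and in toluene: 0.4 kcal/mol apart. The ring nitrogen of the pyridine and the propyl chain carry no labels in this reaction. The charges are IAO charges. The labelled atoms are C4, the propyl-bearing carbon, N9 and S8 of the nitrile sulfide, and C7, the pyridine-bearing carbon, and C2, the hydrogen-bearing carbon, of the alkyne; at them C4-C2 and S8-C7 form, and the triple bonds C4-N9 and C2-C7 lose bond order. The labelled atoms bear about as much charge, whatever its sign, at the transition state as at the reactant end of the path. Of every 100 steps computed alike whose labelled atoms bear about as much charge, signs aside, at the transition state, acetonitrile in the conductor-like model lowers the barrier in 51, leaves it about the same in 33 and raises it in 16: this step is one of the 33 with about the same barrier; in SMD acetonitrile lowers this step's barrier.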